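Student: What happens in `C[CH:4](O)/[N:6]=[C:7](/N)[OH:9]>>C/[C:4](O)=[N:6]\[C:7](N)=[O:9].[H][H]`, and how high is the climb to the point where the hydrogen molecule leaves?

Tutor: On seeing the structures, the forecaster thought of a loss of dihydrogen through a cycle of six atoms. Let me draw that cycle before I go on with the forecast. In `C[CH:4](O)/[N:6]=[C:7](/N)[OH:9]` the hydrogen H4 sits on C4, a carbon that also carries a methyl group and a hydroxyl group and is joined to N6. N6 is doubly bonded to C7, and C7 carries an amino group and the hydroxyl oxygen O9 with its hydrogen H9. On the way to `C/[C:4](O)=[N:6]\[C:7](N)=[O:9]` and `[H][H]`, C4-H4 breaks, O9-H9 breaks, and H9-H4 forms. The ring runs through H4, C4, N6, C7, O9 and H9.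

The forecaster reasoned that H4 would leave in the manner of a hydride and H9 in the manner of a proton, a pairing that should help the step along. It reasoned that the oxygen and nitrogen neighbours of C4 should make H4 hydridic, and that the amino group on C7 should steady the new carbon-oxygen double bond. The forecaster thought that the conjugated chain of the product would bring some gain. Against this, the forecaster argued that two strong single bonds would be traded for a hydrogen molecule and one pi bond. It reasoned that a ring of six could not give the hydrogens the straight line they would want, so the barrier was expected to be large. On geometry, the forecaster expected C4-H4 to be substantially stretched, since carbon should give up a hydride reluctantly. The new bond between the hydrogens was expected to be fairly short but not yet at its final length. The forecaster judged that the partial bonds would stand midway and that the reaction would run neither strongly one way nor the other, so it expected a central transition state.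

Now the calculation, starting with the geometry. At the start it gives C4-H4 measuring 1.12 Å at the reactant end of the path. At the saddle point it gives C4-H4 measuring 1.62 Å at the transition state. On that length, the forecast of 1.45 Å for C4-H4 came out 0.17 Å too short. For the hydrogen pair the calculation gives H9-H4 measuring 0.96 Å, beside H9-H4 measuring 0.76 Å at the product end of the path. On this distance, the blind forecast of 1.00 Å for H9-H4 at the transition state came out 0.04 Å too long, which counts as a hit. The third bond of the ring appears with O9-H9 measuring 0.97 Å at the reactant end of the path and O9-H9 measuring 1.31 Å at the transition state.

Next the energy, and a word on conventions: barriers are counted from the minimum at the reactant end of the path; unless something else is named they are given in electronic energy, in the gas phase, at ωB97M-V/def2-TZVP//B3LYP-D3(BJ)/def2-SVP. The calculation gives a 37.2 kcal/mol barrier in electronic energy above the minimum at the reactant end of the path at ωB97M-V/def2-TZVP//B3LYP-D3(BJ)/def2-SVP in the gas phase. On the height, the blind forecast of 55.0 kcal/mol for the barrier in electronic energy above the minimum at the reactant end of the path at ωB97M-V/def2-TZVP//B3LYP-D3(BJ)/def2-SVP in the gas phase came out 17.8 kcal/mol too high. Across the whole step it gives a reaction energy of 2.1 kcal/mol in electronic energy between the minima at the two ends of the path at ωB97M-V/def2-TZVP//B3LYP-D3(BJ)/def2-SVP in the gas phase.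

That leaves the question of where on the path the saddle point lies. For this, charges are IAO charges and bond orders are Wiberg bond orders in the IAO basis, at B3LYP-D3(BJ)/def2-SVP. By that measure, C4-H4 has made 64% of its change in bond order at the transition state, and O9-H9 has made 57% of its change in bond order. For the new bond, H9-H4 has made 48% of its change in bond order. Over the set, the three forming and breaking bonds have made 56% of their change in bond order on average. On the position, the blind forecast that the transition state would be central holds: this is a central transition state.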